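How does the step `COC(=O)[C:8]1=[CH:6][C@H:2]2[C@H](C)[C@@H](C(F)(F)F)[C@@H:7]1[O:4][C:3]2=O>>COC(=O)[C:8]1=[CH:7][C@H](C(F)(F)F)[C@@H](C)[CH:2]=[CH:6]1.O=[C:3]=[O:4]` run, in which order do its bonds change, and how high is its barrier?

In the reactant, C2 and C7 are the two bridgehead carbons. C2 is bonded to the carbonyl carbon C3, C7 is bonded to the ring oxygen O4, and O4 and C3 are bonded to each other. The saturated carbon next to C2 carries the methyl group, and the one next to C7 carries the trifluoromethyl group. C7 is also bonded to C8, which carries the ester group and is double-bonded to C6, and C6 is bonded to C2.

Two bonds break, C2-C3 and C7-O4, and C3 leaves with O4 as part of carbon dioxide. In the drawn products, O4-C3 rises to a double bond, C2-C6 and C8-C7 each rise to a double bond, and C6-C8 drops to a single bond. As drawn, from left to right, this step is a retro-Diels-Alder loss of carbon dioxide from the bicyclic adduct of a 2-pyrone and an alkene.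

The forecaster reasoned that C7-O4 was polar and would stretch at lower cost, and mistakenly thought the ester-bearing C8 able to take up partial charge, though C8 is the middle carbon of the allyl unit and charge on C7 spreads to C6 instead. The forecaster judged C2-C3 to be the stronger bond and, by the same mistake, saw no comparable stabilization for its stretching, though C2 is also allylic and it is charge on C2 that can spread to C8. The forecaster expected C7-O4 to run ahead of C2-C3 within one kinetic stage, with no intermediate. Two bonds would have to stretch before conjugation was gained, but the ester group and the emerging diene should lower the barrier. The forecaster pictured the fragments as not yet free at the transition state, and it expected that point in the middle of the path.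

The level is B3LYP-D3(BJ)/def2-SVP in the gas phase and the energies are given in electronic energy, unless something else is named; a barrier is counted from the minimum at the reactant end of the path. The charges are IAO charges and the bond orders are of Wiberg's kind, in the IAO basis.

The bonds to watch are C2-C3 and C7-O4: at 26% of the stretch of the path in which the bonds change the electronic energy at B3LYP-D3(BJ)/def2-SVP in the gas phase is 24.9 kcal/mol above the minimum at the reactant end of the path, with C2-C3 at 1.60 Å (bond order 0.84), C7-O4 at 1.90 Å (0.63).

Where does the transition state lie? The transition state lies at 51% of the stretch of the path in which the bonds change. The blind forecast that the transition state would be central holds: the two breaking bonds have made 55% of their change in bond order at the transition state, on average: by that measure (under 40% early, over 60% late) it is central; where it lies on the way, in per cent of the stretch, is another measure.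

How high is the barrier? The calculation gives a barrier in electronic energy above the minimum at the reactant end of the path at ωB97M-V/def2-TZVP//B3LYP-D3(BJ)/def2-SVP in the gas phase that comes to 39.3 kcal/mol. Beside it stands a barrier in electronic energy above the minimum at the reactant end of the path at B3LYP-D3(BJ)/def2-SVP in the gas phase that comes to 33.2 kcal/mol. The blind forecast of 31.0 kcal/mol for the barrier in electronic energy above the minimum at the reactant end of the path at B3LYP-D3(BJ)/def2-SVP in the gas phase was 2.2 kcal/mol too low.

Do C7-O4 and C2-C3 change together or one after the other? The blind forecast that C7-O4 would change before C2-C3 along the path holds: along the path C7-O4 changes before C2-C3. At the transition state, C7-O4 is further along than C2-C3. For the two bonds in turn, C7-O4 is half changed at 39% of the stretch of the path in which the bonds change, and C2-C3 is half changed at 57% of that stretch. The blind forecast that the path would run in one stage holds: along the path the bonds change in one stage.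

The same two bonds, C2-C3 and C7-O4, are the ones to read again: at 97% of the stretch of the path in which the bonds change the electronic energy at B3LYP-D3(BJ)/def2-SVP in the gas phase is 14.1 kcal/mol above the minimum at the reactant end of the path, with C2-C3 at 2.38 Å (bond order 0.09), C7-O4 at 2.43 Å (0.03).

At 97% of that stretch the path is not yet at its end: the energy there lies 20.2 kcal/mol above the minimum at the product end of the path. The step has a -6.1 kcal/mol reaction energy in electronic energy between the minima at the two ends of the path at B3LYP-D3(BJ)/def2-SVP in the gas phase.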